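`C=CC[N+:1](=[CH2:3])[O-:9].COC[CH:4]=[CH2:2]>>C=CC[N:1]1[CH2:3][C@@H:4](COC)[CH2:2][O:9]1`

`C=CC[N+:1](=[CH2:3])[O-:9].C1CC1[CH:4]=[CH2:2]>>C=CC[N:1]1[CH2:3][C@H:4](C2CC2)[CH2:2][O:9]1`

As drawn, from left to right, either reaction is a 1,3-dipolar cycloaddition of a nitrone to an alkene.

The methoxymethyl member and the cyclopropyl member start from one and the same nitrone. Its nitrogen, N1, carries a positive charge and an allyl group; N1 is double-bonded to the methylene carbon C3 and single-bonded to O9, which carries the negative charge. The allyl group's own alkene takes no part and comes through into both products as drawn. The second molecule in each reaction is a terminal alkene, with C4 as the substituted carbon and C2 as the methylene end. The bond changes are the same in both: C3-C4 forms and O9-C2 forms, so the two ends of the nitrone's three-atom unit close onto the two alkene carbons. C3-N1 drops to a single bond and C4-C2 drops to a single bond; nothing is cut outright.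

The one change is the group on C4: a methylene carrying a methoxy oxygen in the methoxymethyl member, a three-membered carbon ring in the cyclopropyl member. In each case the group stands directly on an atom that gains a bond. Each product is a neutral five-membered ring of N1, C3, C4, C2 and O9, with the allyl group on N1 and the varied group on C4.

Both media use one set of geometries, optimised in the gas phase; which barrier is the lower is said only for gaps over 1.0 kcal/mol; every barrier below is an electronic energy at B3LYP-D3(BJ)/def2-SVP; a barrier means, for both members, the height above the separated molecules.

In the gas phase the barrier is 5.3 kcal/mol for the methoxymethyl member and 9.1 kcal/mol for the cyclopropyl member; between the two lies a gap of 3.8 kcal/mol, the methoxymethyl member being the lower.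

The barriers in a conductor-like polarizable continuum model of toluene are 7.4 kcal/mol for the methoxymethyl member and 10.6 kcal/mol for the cyclopropyl member, a gap of 3.2 kcal/mol with the methoxymethyl member as the lower.

With the change of medium the methoxymethyl member's barrier moves by +2.1 kcal/mol and the cyclopropyl member's by +1.5 kcal/mol; the cyclopropyl member's barrier less the methoxymethyl member's makes a gap of +3.8 kcal/mol before the change and of +3.2 kcal/mol after, a move of 0.6 kcal/mol.

For the 161 pairs counted in this class, which 208 reactions make up, the sizes of the moves have these medians: 1.5 kcal/mol for a barrier, 0.2 kcal/mol for a gap; for eight of ten gaps the move is 0.5 kcal/mol or less; 97 of the pairs have a gap that is called in the gas phase: in the conductor-like model of toluene the order is kept in 87 of these, turned round in none and too close to call in 10; this pair is among those counted.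

If a further pair of this class is in question, the estimate of the gap in the conductor-like model of toluene is the gap in the gas phase, to within 0.5 kcal/mol in eight cases of ten; against a gap's 0.2 kcal/mol, a barrier's own median move is 1.5 kcal/mol: twice as much or more; these numbers are on the change of medium alone, not on how true the continuum model is.

Worked on this pair: a move of 0.6 kcal/mol, beyond the allowance of 0.5 kcal/mol; the order of the two holds, with the methoxymethyl member the lower in the gas phase as in the conductor-like model of toluene.

How often such an estimate holds was counted on some computed cases of the class; for further cases it may hold less often.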